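Question: in the step `CC(=O)c1ccc([C:7]([N-:6][N+:2]#[C:8]C)=[O:4])cc1>>CC(=O)c1ccc(-[c:7]2[n:6][n:2][c:8](C)[o:4]2)cc1`, which bonds are new, which bonds change, and what sits at the reacting atoms?

Answer: on the left, C8 carries a methyl group and C7 carries a benzene ring, and that ring bears an acetyl group para to C7. As drawn, from left to right, this step is a ring closure of an N-acyl nitrile imine to a 1,3,4-oxadiazole.

Each side is a single molecule with the same atoms; nothing enters and nothing leaves. The reactant, `C[C:8]#[N+:2][N-:6][C:7](=[O:4])c1ccc(C(C)=O)cc1`, is the open-chain acyl nitrile imine. In its chain, O4 is doubly bonded to C7, C7 is singly bonded to N6, N6 is singly bonded to N2, and N2 is triply bonded to C8. N6 bears a formal negative charge and N2 a formal positive charge. The reactant carries two carbonyl groups, and the one at C7 is the one with a labelled oxygen.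

The product, `CC(=O)c1ccc(-c2nnc(C)o2)cc1`, is a neutral oxadiazole with no formal charges. Its five-membered ring holds two carbons, two nitrogens and one oxygen, and the oxygen stands between the two carbons.

The two ends of the chain meet: O4 joins C8, and C8-O4 is the one new bond of the drawing. No bond is gone outright. With the ring written in alternating bonds, C7-O4 drops to a single bond and N6-C7 rises to a double bond. C8-N2, triple on the left, is a double bond on the right.

The geometries come from B3LYP-D3(BJ)/def2-SVP and stay the same at both levels; all energies are electronic energies in the gas phase; a reaction energy is the difference between the reactant and the product, each at its lowest located minimum.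

This step's reaction energy is -31.8 kcal/mol at B3LYP-D3(BJ)/def2-SVP and -31.7 kcal/mol at B3LYP-D3(BJ)/def2-TZVP; the shift is +0.1 kcal/mol.

For this class (134 counted steps), the median shift is +0.9 kcal/mol and eight of ten fall between +0.1 kcal/mol and +1.4 kcal/mol; this step is among those counted and lies at the lower end of that span.

As to a further step of the class, its reaction energy at B3LYP-D3(BJ)/def2-SVP plus 0.9 kcal/mol stands for the one at B3LYP-D3(BJ)/def2-TZVP, usually to within 0.8 kcal/mol, that span's farthest reach from its median; the margin tells how well the one level can stand in for the other in this class, not how accurate either is.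

This step by the rule: -31.8 kcal/mol plus 0.9 kcal/mol comes to -30.9 kcal/mol; the calculation at B3LYP-D3(BJ)/def2-TZVP has -31.7 kcal/mol; the difference, 0.8 kcal/mol, is inside the margin.

How often such an estimate holds was counted on some computed cases of the class; for further cases it may hold less often.

On the same geometries the more reliable ωB97M-V/def2-TZVP gives this step a reaction energy of -39.9 kcal/mol.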